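`CC(=O)[C:2](N)=[O:9].C[O:8][CH3:3]`

The bonds to make and break run between C2, C3, O8 and O9, all labelled in `CC(=O)[C:2](N)=[O:9].C[O:8][CH3:3]>>CC(=O)[C:2](N)([O:9][CH3:3])[O:8]C`. What changes in this step is this: two carbon-oxygen bonds form, a carbon-oxygen bond breaks and a carbon-oxygen double bond becomes a single bond; the class of this step holds steps that start from two molecules, taken from a public data set and computed anew, that share one pattern of such changes with it. The sorting looks at the changing bonds and at which of them share an atom, at nothing beyond in the molecules; the members hold up to 10 non-hydrogen atoms.

One molecule is pyruvamide, `CC(=O)[C:2](N)=[O:9]`, an acetyl group joined to a primary amide. C2 is the amide carbon. It carries the acetyl group and the amino group, whose nitrogen has two hydrogens, and it is double-bonded to O9, which has no other neighbour. The other molecule is dimethyl ether, `C[O:8][CH3:3]`, with O8 as its oxygen and C3 as the carbon of one of its two methyl groups. O8 attaches to the amide carbon, and O8-C2 forms. The methyl carbon C3 goes over to the amide oxygen: C3-O8 breaks and C3-O9 forms. C2-O9 drops to a single bond. At the saddle point C2, O8, C3 and O9 make up a ring of four atoms. The product, `[CH3:3][O:9][C:2](N)([O:8]C)C(C)=O`, has two new carbon-oxygen bonds: C2 now bears two methoxy groups beside its amino and acetyl groups, one through O8 and one through O9, and C3 now sits on O9.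

Geometries from B3LYP-D3(BJ)/def2-SVP; on them electronic energies in the gas phase, barriers from the separated molecules. Between B3LYP-D3(BJ)/def2-SVP and ωB97M-V/def2-TZVP this step's barrier moves by +2.1 kcal/mol: from 70.9 kcal/mol to 73.0 kcal/mol. The class's own record, 102 steps computed alike: a median move of +2.9 kcal/mol, eight of ten from +1.4 kcal/mol to +4.6 kcal/mol: this step lies inside that span. Take the barrier at B3LYP-D3(BJ)/def2-SVP of a next step computed alike and add the median of its class; the barrier at ωB97M-V/def2-TZVP should lie within 1.7 kcal/mol of that: eight of ten or more of the counted steps lay inside. Taken as it is, this step's barrier at B3LYP-D3(BJ)/def2-SVP misses the one at ωB97M-V/def2-TZVP by 2.1 kcal/mol; with the median added it reads 73.8 kcal/mol and misses by 0.8 kcal/mol: within the allowance. This step is itself among the 102 steps counted.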